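`[CH2:1]=[O+:7][O-:9].FC(F)(F)c1cccc([CH:2]=[CH2:3])c1>>FC(F)(F)c1cccc([CH:2]2[CH2:1][O:7][O:9][CH2:3]2)c1`

`[CH2:1]=[O+:7][O-:9].CC(C)(C)[CH:2]=[CH2:3]>>CC(C)(C)[CH:2]1[CH2:1][O:7][O:9][CH2:3]1`

The pair shown is made of two reactions of a single class: each time, from left to right as drawn, a 1,3-dipolar cycloaddition of a carbonyl oxide to an alkene.

Both reactions have the same three-atom molecule on the left-hand side, `[CH2:1]=[O+:7][O-:9]`, with C1 as its methylene carbon, a positive formal charge on the central O7 and a negative formal charge on the terminal O9. Its partner on the left-hand side is an alkene with a double bond between C2 and C3: `[CH2:3]=[CH:2]c1cccc(C(F)(F)F)c1` in the 3-(trifluoromethyl)phenyl member and `[CH2:3]=[CH:2]C(C)(C)C` in the tert-butyl member. The right-hand side holds a single molecule, `FC(F)(F)c1cccc([CH:2]2[CH2:1][O:7][O:9][CH2:3]2)c1` in the 3-(trifluoromethyl)phenyl member and `CC(C)(C)[CH:2]1[CH2:1][O:7][O:9][CH2:3]1` in the tert-butyl member. Each has a five-membered ring made up of C1, C2, C3, O9 and O7. Two bonds are new on the right-hand side: C1-C2 and O9-C3. C1-O7 drops to a single bond, and C2-C3 drops to a single bond. The formal charges on O7 and O9 are gone. The one group that is changed stands on C2, an atom whose bonds change, on both sides of each reaction. In the 3-(trifluoromethyl)phenyl member, C2 carries a benzene ring through one of its ring carbons, and one further ring carbon separates that point from the carbon bearing the trifluoromethyl group. In the tert-butyl member, C2 carries a carbon with three methyl groups.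

Right-hand side less left-hand side, taken between the separate, relaxed molecules of the two sides: that is either member's reaction energy; which member has the lower, that is the more negative, reaction energy is said only for differences above 1.0 kcal/mol; neither kind of energy has structures of its own: structures and harmonic frequencies are those of B3LYP-D3(BJ)/def2-SVP; what is compared throughout is the reaction energy at B3LYP-D3(BJ)/def2-SVP in the gas phase; in the free energies the temperature is 298.15 K and each molecule is an ideal gas at 1 atm; two molecules end as one in both reactions: translation and rotation are given up for vibration, a loss of entropy that the free energy counts and the electronic energy does not.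

The 3-(trifluoromethyl)phenyl member has a reaction energy of -64.6 kcal/mol in electronic energy, the tert-butyl member one of -66.7 kcal/mol: a difference of 2.1 kcal/mol, and the tert-butyl member lies lower.

In free energy the reaction energy of the 3-(trifluoromethyl)phenyl member is -46.7 kcal/mol and that of the tert-butyl member -48.4 kcal/mol; the tert-butyl member's reaction energy is the lower of the two, by 1.7 kcal/mol.

The tert-butyl member's reaction energy less the 3-(trifluoromethyl)phenyl member's equals the energy of an exchange on paper, in which the tert-butyl member's reaction runs forwards and the 3-(trifluoromethyl)phenyl member's backwards.

As the kind of energy changes, the 3-(trifluoromethyl)phenyl member's reaction energy shifts by +17.9 kcal/mol, the tert-butyl member's by +18.3 kcal/mol; the difference reads -2.1 kcal/mol in electronic energy and -1.7 kcal/mol in free energy and so changes by 0.4 kcal/mol.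

Within the class (196 counted pairs from 175 reactions), the median shift of a reaction energy is 17.9 kcal/mol in size, the median change of a difference 0.4 kcal/mol; eight in ten differences change by 0.8 kcal/mol or less; ranking is possible in electronic energy for 136 pairs: in free energy the ranking comes out the same in 121, opposite in none, too close to call in 15; this pair is one of the pairs counted for the class.

If a further pair from the class is to be judged, take the difference as it stands in electronic energy and use that value in free energy: eight pairs out of ten stay within 0.8 kcal/mol; of the 136 ranked pairs the ranking survives in 121; one reaction energy alone shifts by 17.9 kcal/mol in the median, at least double the 0.4 kcal/mol of a difference; what is measured is the change of the kind of energy, not the error of the harmonic treatment.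

This pair: a change of 0.4 kcal/mol in the difference, within the 0.8 kcal/mol that covers eight pairs in ten; and the tert-butyl member keeps the lower reaction energy from electronic energy to free energy.

How often such an estimate holds was counted on some computed cases of the class; for further cases it may hold less often.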